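Note to self on this step: `C(=C/C(C)=C/[CH:4]=[CH:6]/C(=O)C)\[C@H]1C(=C[C@@H](CC1(C)C)O)C.[CH:2]1=[CH:8]C[CH:9]=[CH:5]1.C(Nc1cc(cc(c1)C(F)(F)F)C(F)(F)F)(NC1CCCCC1)=S>>[C@H]1(/C=C/C(C)=C/[C@@H:4]2[C@@H:6](C(=O)C)[C@@H:8]3C[C@H:9]2[CH:5]=[CH:2]3)C(C)=C[C@H](O)CC1(C)C.FC(F)(c1cc(C(F)(F)F)cc(NC(=S)NC2CCCCC2)c1)F`.

The forecaster pictured the cyclopentadiene as the four-carbon partner and the C4-C6 alkene of the substrate as the two-carbon partner. It reasoned that the ketone would make this alkene electron-poor. The forecaster expected the thiourea to bind the carbonyl oxygen at two points and to lower the acceptor orbitals further. That binding should also polarise the alkene more strongly.

The forecaster judged C4 to be the electrophilic carbon of the enone, and it reasoned that the conjugation beyond C4 would help it accept electron density. Charge should flow from the cyclopentadiene into the carbonyl through C6, which would become enolate-like. So C4-C9 should stand clearly ahead of C6-C8 at the saddle point. The forecaster argued that the substituent on C4 would keep C4-C9 from getting extremely short, while the thiourea should push the step towards greater asynchrony.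

On the barrier, the forecaster judged the cyclopentadiene very reactive and pre-organised and the activated alkene a good partner. It reasoned that the thiourea would lower the barrier, whereas the substituent on C4 and the lost conjugation of the trienone would raise it somewhat.

Back to the drawing. The ketone carbonyl sits on C6, the long chain sits on C4, and C4-C9 and C6-C8 are the bonds that form. In the drawn product C6-C4, C9-C5 and C2-C8 are single bonds and C5-C2 is a double bond.

Read left to right, the step is a Diels-Alder reaction of an unsaturated carbonyl compound with a thiourea beside it.

The origin of the energies and coordinates is OrbMol v2 (a neural network potential). The potential mimics ωB97M-V with def2-TZVPD. A small network trained on related steps at the potential's target DFT level corrected both geometries and energies.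

Barriers count from the minimum on the reactant side, in gas-phase electronic energy; in that minimum the molecules lie together as a single complex.

This step carries an activation barrier of 17.8 kcal/mol. The blind forecast of 14.0 kcal/mol for the barrier lay 3.8 kcal/mol too low. The step also comes with a reaction energy of -19.5 kcal/mol, from start to end of the path, the products lying together as one complex. A single conformer and arrangement of the partners was followed, and a lower one is not ruled out.

Now the saddle point. GFN2-xTB yielded the Wiberg bond orders. Around the cyclopentadiene ring the computation returns a bond order of 1.45 for C9-C5 at the saddle, a bond order of 1.39 for C5-C2 and a bond order of 1.49 for C2-C8. The alkene of the substrate shows a bond order of 1.37 for C6-C4. The two new bonds come in with a bond order of 0.34 for C4-C9 and a bond order of 0.26 for C6-C8.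

For comparison, the product has C4-C9 of length 1.57 Å at the path's end and a C6-C8 distance of 1.57 Å at the product end.

Back at the transition state, the optimised structure has C4-C9 of length 2.13 Å in the transition structure. The forecast of 2.10 Å for C4-C9 lay 0.03 Å too short. The other new bond shows C6-C8 of length 2.27 Å in the transition state. The forecast of 2.60 Å for C6-C8 turned out 0.33 Å too long. The drawing leaves out a hydrogen bond from a hydrogen on nitrogen of the aryl cyclohexyl thiourea to a carbonyl oxygen, present at the saddle point and at the end. The carbonyl group on the alkene lies under the diene (endo), and the other approach is not told here.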